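`[O:8]=[CH:6][NH:2][CH3:3]`

Look at what the two reactions share. In each, a methyl carbon, C3, sits on the nitrogen N2 of an amide, and N2 is bonded to the carbonyl carbon C6, which carries the oxygen O8. In the product the methyl group sits on O8. So C3-O8 forms and C3-N2 breaks, while N2-C6 rises to a double bond and C6-O8 drops to a single bond. How many atoms make up the reacting ring at the saddle point? Four: C3, N2, C6 and O8.

Now the one change. Here is the hydrogen member, `[O:8]=[CH:6][NH:2][CH3:3]>>[H]/[N:2]=[CH:6]/[O:8][CH3:3]`, and here the formyl member, `O=C[C:6](=[O:8])[NH:2][CH3:3]>>[H]/[N:2]=[C:6](\C=O)[O:8][CH3:3]`. The group on C6 is a hydrogen atom in one and a formyl group in the other. Where does C6 stand among the reacting atoms? It is bonded to both N2 and O8, the two atoms between which the methyl group changes place, and it gains or gives up no neighbour itself. You can put three questions. What does the formyl group do to the barrier? What does it do to the two bonds at C3? Where does each step come out in energy?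

You need a convention for the energies: barriers are counted from the reactant as the data set optimised it; unless something else is named they are given in electronic energy, in the gas phase, at ωB97X-D3/def2-TZVP. The energies at ωB97X-D3/def2-TZVP are those of the data set of Grambow, Pattanaik and Green; the set checked for each saddle point that the motion of the imaginary mode fits the bonds that change and reports no path followed down from any of them; bond orders, charges and any energy named at B3LYP-D3(BJ)/def2-SVP are ours, on the data set's geometries. On the barrier, the calculation gives a clear statement: going from the hydrogen member to the formyl member raises the barrier in electronic energy at ωB97X-D3/def2-TZVP in the gas phase (above the reactant as the data set optimised it) by 3.2 kcal/mol, from 77.1 kcal/mol to 80.3 kcal/mol.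

Next, the picture at each saddle point, and a word on the measures: the charges are IAO charges and the bond orders are of Wiberg's kind, in the IAO basis, at B3LYP-D3(BJ)/def2-SVP on the data set's geometries. The bonds to ask about are those that C3 makes to O8 and to N2, and for them the calculation finds that the two members are about the same in the share of its change in bond order that C3-O8 has made, the share of its change in bond order that C3-N2 has made, the charge on C3 and the charge on O8, all at the transition state. And the position of the saddle point between the two sides? By the calculation, the transition state is central in both members. What about N2, the neighbour of C6 that gives up the methyl group? The calculation puts a charge of -0.48 e on N2 at the transition state of the hydrogen member and a charge of -0.46 e on N2 at the transition state of the formyl member. That leaves the product side, where the calculation finds that the reaction energy in electronic energy at ωB97X-D3/def2-TZVP in the gas phase (between the two sides as the data set optimised them) for the hydrogen member, 17.8 kcal/mol, is lower than that for the formyl member, 19.7 kcal/mol.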